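Follow the step drawn below along its path, and give the height of its barrier and the place of its transition state.

At the reactant end of the path stand the two molecules on the left of this scheme, and on the right stands the product: `C[C:6]1=[N+:4]([O-:2])CCC1.C/[CH:5]=[CH:3]\C(F)(F)F>>C[C@@:6]12CCC[N:4]1[O:2][C@@H:5](C)[C@H:3]2C(F)(F)F`. As drawn, from left to right, this step is a 1,3-dipolar cycloaddition of a nitrone to an alkene. By bond order is meant the Wiberg bond order in the IAO basis, by charge the IAO charge.

The nitrone is a ring of five atoms: one nitrogen, one carbon that bears a methyl group, and three methylene groups. Its labelled atoms are C6, the ring carbon with the methyl group, N4, the ring nitrogen, and O2, the oxygen on that nitrogen. C6 and N4 share a double bond; N4 carries a formal positive charge and O2 a formal negative charge. The alkene has two labelled carbons: C5 bears a methyl group, C3 bears the trifluoromethyl group, and each of the two also bears one hydrogen. The methyl and trifluoromethyl groups are drawn cis across C3-C5.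

Reading the two sides of the scheme against each other, two bonds form: C6-C3 and O2-C5. C6-N4 drops to a single bond, and C3-C5 drops to a single bond. The drawn product holds two rings of five atoms that share one bond, and the formal charges are gone. The path followed here is the exo one, with the methyl group on the alkene as the reference group.

Here the level is B3LYP-D3(BJ)/def2-SVP in the gas phase, energies are told in electronic energy and a barrier is measured from the complex of the two partners, save where something else is named. The path runs in one stage. The atoms to watch are C6 with C3 and O2 with C5. In the calculation, the point at 23% of the stretch of the path in which the bonds change has an electronic energy at B3LYP-D3(BJ)/def2-SVP in the gas phase of 10.4 kcal/mol above the complex of the two partners, with 2.63 Å for C6-C3 (bond order 0.08), 2.34 Å for O2-C5 (0.13).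

Where does the transition state lie? The transition state lies at 56% of the stretch of the path in which the bonds change. How far have the two forming bonds come there? The two forming bonds have made 42% of their change in bond order at the transition state, on average: by that measure (under 40% early, over 60% late) it is central; where it lies on the way, in per cent of the stretch, is another measure. How high is that point? The climb comes out as a 17.7 kcal/mol barrier in electronic energy above the complex of the two partners at B3LYP-D3(BJ)/def2-SVP in the gas phase. Beside it stands a 19.7 kcal/mol barrier in electronic energy above the complex of the two partners at ωB97M-V/def2-TZVP//B3LYP-D3(BJ)/def2-SVP in the gas phase.

Back to the atoms C6, C3, O2 and C5: the point at 56% of the stretch of the path in which the bonds change has an electronic energy at B3LYP-D3(BJ)/def2-SVP in the gas phase of 17.7 kcal/mol above the complex of the two partners, with 2.24 Å for C6-C3 (bond order 0.36), 1.98 Å for O2-C5 (0.42). The path goes on beyond the point at 56% of that stretch: the energy there is still 31.6 kcal/mol above the minimum at the product end of the path. The calculation finds a reaction energy that comes to -13.9 kcal/mol in electronic energy between the minima at the two ends of the path at B3LYP-D3(BJ)/def2-SVP in the gas phase.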